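`C[C:2]([CH:9]=[CH2:4])=[CH2:6].Brc1ccc(C[CH:1]=[O:7])cc1`

Two bonds have to be made in this step, C4-C1 and C6-O7, and you can pick them out in the reaction as drawn: `C[C:2]([CH:9]=[CH2:4])=[CH2:6].Brc1ccc(C[CH:1]=[O:7])cc1>>C[C:2]1=[CH:9][CH2:4][C@H:1](Cc2ccc(Br)cc2)[O:7][CH2:6]1`. What has to break? No bond is lost outright, but look at what happens to the double bonds. C1-O7 drops to a single bond. C4-C9 drops to a single bond, and C2-C6 drops to a single bond as well. C9-C2 rises to a double bond. Now walk round the product, from C2 to C9, C4, C1, O7, C6 and back to C2, and you have counted a ring of six atoms. C2 still carries its methyl group, and C1 carries the arm that ends in the bromine-bearing benzene ring. That arm takes no part in the bond changes.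

The step drawn here, read from left to right, is a hetero-Diels-Alder reaction of a diene with a heterodienophile.

The saddle point and the minima on both sides were optimised at B3LYP-D3(BJ)/def2-SVP. At the saddle point the reacting atoms form a ring of six atoms, and the shape is exo. So what are the open questions? How high is the barrier, and how far does its number differ from one level to the next? How much energy separates the two sides of the step?

One convention before any number: energies are given in electronic energy at B3LYP-D3(BJ)/def2-SVP in the gas phase and a barrier is counted from the separated molecules, unless something else is named. Where do we start? The optimised structures give you a 19.4 kcal/mol barrier in electronic energy above the separated molecules at B3LYP-D3(BJ)/def2-SVP in the gas phase. Now let us take the other levels one by one, for this one saddle point. The calculation next has a 27.3 kcal/mol barrier in electronic energy above the separated molecules at B3LYP/6-31G(d)//B3LYP-D3(BJ)/def2-SVP in the gas phase. Add the dispersion term to that and you find an 18.1 kcal/mol barrier in electronic energy above the separated molecules at B3LYP-D3(BJ)/6-31G(d)//B3LYP-D3(BJ)/def2-SVP in the gas phase. Turning to a different name on the list, you meet a 17.6 kcal/mol barrier in electronic energy above the separated molecules at PBE0-D3(BJ)/def2-SVP//B3LYP-D3(BJ)/def2-SVP in the gas phase. The final entry is a 25.8 kcal/mol barrier in electronic energy above the separated molecules at ωB97M-V/def2-TZVP//B3LYP-D3(BJ)/def2-SVP in the gas phase.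

Now the two sides of the step, in the same order. You begin with a reaction energy of -29.4 kcal/mol in electronic energy between the separate, relaxed molecules of the two sides at B3LYP-D3(BJ)/def2-SVP in the gas phase. Beside it stands a reaction energy of -22.8 kcal/mol in electronic energy between the separate, relaxed molecules of the two sides at B3LYP/6-31G(d)//B3LYP-D3(BJ)/def2-SVP in the gas phase. Then comes a reaction energy of -29.5 kcal/mol in electronic energy between the separate, relaxed molecules of the two sides at B3LYP-D3(BJ)/6-31G(d)//B3LYP-D3(BJ)/def2-SVP in the gas phase. After that you have a reaction energy of -38.1 kcal/mol in electronic energy between the separate, relaxed molecules of the two sides at PBE0-D3(BJ)/def2-SVP//B3LYP-D3(BJ)/def2-SVP in the gas phase. The series closes with a reaction energy of -29.4 kcal/mol in electronic energy between the separate, relaxed molecules of the two sides at ωB97M-V/def2-TZVP//B3LYP-D3(BJ)/def2-SVP in the gas phase.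

How large is each gap in the barrier, measured against the level of the optimisation? Go through the levels once again. Going from B3LYP-D3(BJ)/def2-SVP to B3LYP/6-31G(d)//B3LYP-D3(BJ)/def2-SVP, in electronic energy in the gas phase, raises the barrier, counted from the separated molecules, by 7.9 kcal/mol. Next, going from B3LYP-D3(BJ)/def2-SVP to B3LYP-D3(BJ)/6-31G(d)//B3LYP-D3(BJ)/def2-SVP, in electronic energy in the gas phase, lowers the barrier, counted from the separated molecules, by 1.3 kcal/mol. Then, going from B3LYP-D3(BJ)/def2-SVP to PBE0-D3(BJ)/def2-SVP//B3LYP-D3(BJ)/def2-SVP, in electronic energy in the gas phase, lowers the barrier, counted from the separated molecules, by 1.8 kcal/mol. And finally, going from B3LYP-D3(BJ)/def2-SVP to ωB97M-V/def2-TZVP//B3LYP-D3(BJ)/def2-SVP, in electronic energy in the gas phase, raises the barrier, counted from the separated molecules, by 6.4 kcal/mol.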